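Let us put the step on the board before anything else: `CC(=O)c1ccc([C:2]2=[C:6](Cl)[CH2:4][O:3][C:8](=O)[CH2:7]2)cc1>>CC(=O)c1ccc([C:2]([C:6](Cl)=[CH2:4])=[CH2:7])cc1.O=[C:8]=[O:3]`. The forecaster thought at once of a ring that would split into a diene and carbon dioxide in one event, with C4-O3 and C7-C8 breaking together. The step drawn here, read from left to right, is a retro-hetero-Diels-Alder loss of carbon dioxide from a 3,6-dihydro-2-pyranone to a diene.

We stay with the drawing for a moment and walk around the ring. It has six atoms: C2, C6, C4, O3, C8 and C7. C2 carries a benzene ring that bears an acetyl group, and C6 carries chlorine. C4 and C7 are the two methylene carbons of the ring, and C8 is the carbonyl carbon, bonded to O3. On the right of the arrow, C4-O3 and C7-C8 are gone. C2-C6 drops to a single bond, C7-C2 and C6-C4 rise to double bonds, and O3-C8 rises to a double bond in the departing carbon dioxide.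

From these structures the forecaster reasoned that the barrier would be paid almost entirely by the two breaking single bonds. The developing conjugation of the diene was expected to give back only part of that cost. The forecaster argued that C4-O3 would stretch with positive character building on C4, C6 and C2 and negative character on the oxygen. It reasoned that this polarized mode would be the cheaper one, so the carbon-oxygen bond should be the more advanced of the two. The forecaster judged that C7-C8 would trail, since charge placed on C7 would find only modest help through C2 in the aryl ring. The chlorine on C6 was expected to help the cationic character a little, and the aryl ketone was expected to oppose it, but the forecaster was probably mistaken about the chlorine, which sits on the middle carbon of the allyl unit and mainly withdraws electrons there. The forecaster concluded that the transition state should be central, with the carbon-carbon bond expected to be the longer of the two.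

Now we turn to the calculation. The optimised transition state has a single imaginary frequency of 549i cm-1. Of the stretching of the two breaking bonds in the imaginary mode, C7-C8 makes up 59%. On the carbon-carbon side we have C7-C8 at 1.52 Å at the reactant end of the path and C7-C8 at 1.76 Å at the transition state. The forecast of 2.28 Å for C7-C8 is 0.52 Å longer than the calculated value. On the carbon-oxygen side we have C4-O3 at 1.42 Å at the reactant end of the path and C4-O3 at 2.19 Å at the transition state. The forecast of 2.05 Å for C4-O3 is 0.14 Å shorter than the calculated value and counts as a hit.

Lengths alone leave us wanting bond orders, and by bond order is meant the Wiberg bond order in the IAO basis, by charge the IAO charge, at B3LYP-D3(BJ)/def2-SVP. For the two breaking bonds the structure carries a bond order of 0.62 for C7-C8 at the transition state and a bond order of 0.28 for C4-O3. Elsewhere in the ring we find a bond order of 1.26 for C7-C2, a bond order of 1.50 for C6-C4 and a bond order of 1.51 for O3-C8. The old ring double bond stands at a bond order of 1.33 for C2-C6. Put as progress, C7-C8 stands at 36% of its change in bond order, and C4-O3 stands at 70% of its change in bond order. On average the two breaking bonds stand at 53% of their change in bond order. The blind forecast that the transition state would be central holds: the saddle point is central. As for the sequence, along the path C4-O3 changes before C7-C8. The path runs in one stage.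

That leaves the energy on the board, and energies are given in electronic energy at ωB97M-V/def2-TZVP//B3LYP-D3(BJ)/def2-SVP in the gas phase, unless something else is named, and a barrier is counted from the minimum at the reactant end of the path. Across the whole step the computation finds a reaction energy in electronic energy between the minima at the two ends of the path at ωB97M-V/def2-TZVP//B3LYP-D3(BJ)/def2-SVP in the gas phase that comes to -2.2 kcal/mol. For the climb to the transition state we have a barrier in electronic energy above the minimum at the reactant end of the path at ωB97M-V/def2-TZVP//B3LYP-D3(BJ)/def2-SVP in the gas phase that comes to 48.2 kcal/mol. The blind forecast of 38.0 kcal/mol for the barrier in electronic energy above the minimum at the reactant end of the path at ωB97M-V/def2-TZVP//B3LYP-D3(BJ)/def2-SVP in the gas phase lies 10.2 kcal/mol under the calculated value.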